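Start with what the drawing puts at the reacting atoms: `C[N@+:9](c1ccc(F)cc1)([CH2:4][C:2]#[CH:6])[O-:1]>>C[N:9](c1ccc(F)cc1)[O:1][CH:6]=[C:2]=[CH2:4]`. The step drawn here, read from left to right, is a [2,3] shift of propargylamine N-oxides to O-allenyl hydroxylamines. On the left stands one neutral molecule, an amine oxide. Its nitrogen, N9, carries a formal plus charge and its oxygen, O1, a formal minus charge. N9 holds four different groups: O1, a methyl group, a para-fluorophenyl group and a propargyl chain attached through its methylene carbon C4, and the drawing gives this nitrogen a defined configuration. The chain runs from C4 through C2 to C6, the terminal alkyne carbon, which bears one hydrogen. On the right stands again one molecule with the same atoms, a hydroxylamine with no formal charges, and its oxygen O1 carries an allene made up of C6, C2 and C4, with C4 as the methylene end. One new bond appears on the product side: C6-O1 forms, joining the oxygen to the alkyne's terminal carbon. One bond is gone: C4-N9 breaks, leaving the methylene carbon with no link to nitrogen. The carbon chain is also drawn differently on the two sides. C2-C4, single on the left, rises to a double bond. C6-C2, a triple bond on the left, is a double bond on the right. N9 has three bonds on the right and carries no stereo mark. For both reaction energies the reactant side's energy is taken off the product side's: a difference between the reactant and the product, each at its lowest located minimum; the class is one in which one molecule becomes another; everything here is at B3LYP-D3(BJ)/def2-SVP in the gas phase, the geometries and harmonic frequencies too; free energies are for ideal gases at 298.15 K, each species at 1 atm; the entropy term of a correction is minus that temperature times the change of entropy, so a loss of entropy gives it a plus sign. This step's reaction energy is -25.0 kcal/mol in electronic energy and -26.9 kcal/mol in free energy: a correction of -1.9 kcal/mol. -1.7 kcal/mol is the entropy term by itself: with the count of molecules unchanged, translation carries over and rotation nearly so; the rest of the correction, -0.2 kcal/mol, is zero-point energy and thermal enthalpy. Class aside, over 17,607 computed steps in which one molecule becomes another, none larger than 26 non-hydrogen atoms, the median of the corrections is +0.1 kcal/mol and four in five fall between -1.6 kcal/mol and +3.1 kcal/mol; without a class to go by, the rule by the count of molecules gives the estimate: the electronic reaction energy itself, with a margin of 3.0 kcal/mol. The 36 steps counted for this class have their median correction at -1.8 kcal/mol, and four in five of the corrections lie between -2.7 kcal/mol and -1.6 kcal/mol; the step told here stands inside that range. The class's rule gives a further step's reaction energy in free energy as its electronic reaction energy less 1.8 kcal/mol, and its margin is 0.9 kcal/mol (how far that range reaches from its median: at least four in five of the counted steps stay within that margin); what the margin covers is the correction's spread, not the error of a reaction energy. On this step the rule by the count of molecules adds nothing: -25.0 kcal/mol against -26.9 kcal/mol computed, 1.9 kcal/mol apart, inside the count's margin of 3.0 kcal/mol. With the class's median instead, -25.0 kcal/mol less 1.8 kcal/mol makes -26.8 kcal/mol, 0.1 kcal/mol away from the computed -26.9 kcal/mol, inside the class's margin of 0.9 kcal/mol; of the two the class's rule lands nearer. With the geometries unchanged, a better level, ωB97M-V/def2-TZVP, gives this step an electronic reaction energy of -17.6 kcal/mol.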